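Let us stand at the board and read the two partners as drawn. In `C/[N+:4]([O-:3])=[CH:2]/c1cccc(C#N)c1` the carbon C2 carries one hydrogen and a benzene ring, and that ring bears a cyano group. C2 is double-bonded to N4, which also carries a methyl group and O3. N4 has a formal plus charge and O3 a formal minus charge. In `c1coc([C:8]#[CH:9])n1` the terminal carbon C9 carries one hydrogen, and C8 carries an oxazole ring, joined through the ring carbon that stands between the ring oxygen and the ring nitrogen. C8 and C9 share a triple bond. The structure we write on the right is `C[N:4]1[O:3][CH:9]=[C:8](c2ncco2)[C@@H:2]1c1cccc(C#N)c1`. It holds a ring of five atoms: N4, O3, C9, C8 and C2. The benzene ring stays on C2, the oxazole ring stays on C8, the hydrogen stays on C9 and the methyl group stays on N4.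

The step drawn here, read from left to right, is a 1,3-dipolar cycloaddition of a nitrone to an alkyne.

Two bonds form: C2-C8 and O3-C9. C2-N4 drops to a single bond. C8-C9 is drawn triple in the alkyne and double in the new ring. These are the atoms we watch as we walk the path from the reactant end to the product end.

We fix our terms. Unless something else is named, an energy here is an electronic energy at B3LYP-D3(BJ)/def2-SVP in the gas phase and a barrier is counted from the complex of the two partners. Charges are IAO charges and bond orders are Wiberg bond orders in the IAO basis.

In the calculation, with our eye on C2-C8 and O3-C9, the point at 1% of the stretch of the path in which the bonds change has an electronic energy at B3LYP-D3(BJ)/def2-SVP in the gas phase of 7.5 kcal/mol above the complex of the two partners, with 2.71 Å for C2-C8 (bond order 0.05), 2.45 Å for O3-C9 (0.08).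

How high is the barrier on the way to C2-C8 and O3-C9? The calculation gives a barrier that comes to 16.1 kcal/mol above the complex of the two partners, in electronic energy at B3LYP-D3(BJ)/def2-SVP in the gas phase. Beside it stands a barrier that comes to 18.6 kcal/mol above the complex of the two partners, in electronic energy at ωB97M-V/def2-TZVP//B3LYP-D3(BJ)/def2-SVP in the gas phase.

Where does the transition state lie? 43% of the stretch of the path in which the bonds change lies before the transition state.

How far have C2-C8 and O3-C9 come at that transition state, counted by bond order? The two forming bonds have made 32% of their change in bond order at the transition state, on average: by that measure (under 40% early, over 60% late) it is early; where it lies on the way, in per cent of the stretch, is another measure.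

The path has a single stage.

We turn again to C2 and C8, and to O3 and C9, in the calculation: the point at 97% of the stretch of the path in which the bonds change has an electronic energy at B3LYP-D3(BJ)/def2-SVP in the gas phase of 26.8 kcal/mol below the complex of the two partners, with 1.62 Å for C2-C8 (bond order 0.91), 1.41 Å for O3-C9 (1.04).

The path goes on beyond the point at 97% of that stretch: the energy there is still 13.5 kcal/mol above the minimum at the product end of the path. The calculation finds a reaction energy of -40.3 kcal/mol between the minima at the two ends of the path, in electronic energy at B3LYP-D3(BJ)/def2-SVP in the gas phase.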